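A forecaster saw the structures, the bonds that change, the level, the medium and what was asked, and no number from the calculation. The step in front of it was `CCC[C:3]#[N+:1][S-:4].C1CC1[CH:7]=[CH2:6]>>CCC[C:3]1=[N:1][S:4][CH2:6][C@H:7]1C1CC1`.

The step drawn here, read from left to right, is a 1,3-dipolar cycloaddition of a nitrile sulfide to an alkene.

Partner A is `CCC[C:3]#[N+:1][S-:4]`, which bears N1, C3 and S4, and partner B is `[CH2:6]=[CH:7]C1CC1`, which bears C6 and C7. C3 carries a propyl chain and is joined to N1, which is joined to S4. C7 carries the cyclopropyl group, and C6 is the methylene end of the alkene. Two bonds form, C3-C7 and S4-C6. The product has a five-membered ring. C3-N1 is drawn triple on the left and double on the right, and C7-C6 drops to a single bond.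

How long should the two new bonds be at the saddle point? The forecaster reasoned that the cyclopropyl group should stabilise positive or radical character at C7. It argued that the electrophilic nitrile carbon C3 would therefore bond to C7, at a fairly advanced distance, but this reasoning was mistaken, since such stabilisation at C7 favours attack by an electrophile at C6. It expected S4-C6 to stay longer, as a sulfur bond that should only be beginning to form.

Where on the path should the saddle point lie? The forecaster expected a strongly exothermic step that builds two sigma bonds at the cost of a pi bond and part of a triple bond. So the transition state should lie early, with both forming bonds still long.

What should the climb cost? The forecaster inferred its barrier from a high-energy dipole and an electron-rich alkene. It also reasoned that a bound complex of the partners would add to the climb.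

So how long are the two bonds in the optimised structure? The calculation places C3-C7 at 2.26 Å at the transition state, and the forecast of 2.20 Å for C3-C7 was 0.06 Å too short, which counts as a hit. For the sulfur end, the structure has S4-C6 at 2.71 Å, and the forecast of 2.60 Å for S4-C6 was 0.11 Å too short, which counts as a hit. The closed ring has C3-C7 at 1.53 Å at the product end of the path and S4-C6 at 1.85 Å.

What motion carries the partners across the saddle point? The structure has a single imaginary frequency of 342i cm-1. C3-C7 makes up 72% of the stretching of the two forming bonds in the imaginary mode, and S4-C6 makes up 28% of the stretching of the two forming bonds in the imaginary mode.

How far have the bonds come by then? The bond orders are of Wiberg's kind, in the IAO basis and the charges are IAO charges, at B3LYP-D3(BJ)/def2-SVP. The structure shows a C3-C7 bond order of 0.28 at the transition state and an S4-C6 bond order of 0.28. The two bonds drawn as multiple bonds on the left show a C3-N1 bond order of 2.19 and a C7-C6 bond order of 1.63. At the transition state, C3-C7 and S4-C6 are about equally far along, with a synchronicity of 0.99 at the transition state. The two forming bonds have made 29% of their change in bond order on average at the transition state. The blind forecast that the transition state would be early holds: this is an early transition state.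

How many stages does the path have? Along the path the bonds change in one stage.

What do the frontier orbitals of the two partners offer? The gap from the HOMO of partner B to the LUMO of partner A at B3LYP-D3(BJ)/def2-SVP, 6.4 eV, is larger than the gap from the HOMO of partner A to the LUMO of partner B at B3LYP-D3(BJ)/def2-SVP, 6.0 eV.

Now the energies of the step. What follows is electronic energy at ωB97M-V/def2-TZVP on geometries from B3LYP-D3(BJ)/def2-SVP in the gas phase wherever nothing else is named, with each barrier counted from the complex of the two partners. Between its two ends the step carries a reaction energy of -42.9 kcal/mol in electronic energy between the minima at the two ends of the path at ωB97M-V/def2-TZVP//B3LYP-D3(BJ)/def2-SVP in the gas phase.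

What is the climb made of? The 15.6 kcal/mol of electronic energy to distort partner A, the 7.0 kcal/mol of electronic energy to distort partner B and the electronic interaction energy of -15.9 kcal/mol between them add up to the barrier of 6.7 kcal/mol in electronic energy above the separated molecules at B3LYP-D3(BJ)/def2-SVP in the gas phase.

The climb from the complex comes out as a barrier of 17.8 kcal/mol in electronic energy above the complex of the two partners at ωB97M-V/def2-TZVP//B3LYP-D3(BJ)/def2-SVP in the gas phase. The blind forecast of 12.0 kcal/mol for the barrier in electronic energy above the complex of the two partners at ωB97M-V/def2-TZVP//B3LYP-D3(BJ)/def2-SVP in the gas phase was 5.8 kcal/mol too low.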